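`[Rh+:1]<-1<-2<-3<-4(<-[c]5([c]1(C)[c]4(C)[c-]2([c]53C)C)C)([O:3]C(C)=[O:4])[N:6](C(c1noc(/C=C/c2cccc(C(F)(F)F)c2)[cH:5]1)=O)OC`

The amide on N6 with its methoxy group, the isoxazole apart from C5, and the alkene arm ending in a benzene ring with a trifluoromethyl group come through both sides of the step untouched, and the methylated five-membered ring stays on the metal. We write the step out: `[Rh+:1]<-1<-2<-3<-4(<-[c]5([c]1(C)[c]4(C)[c-]2([c]53C)C)C)([O:3]C(C)=[O:4])[N:6](C(c1noc(/C=C/c2cccc(C(F)(F)F)c2)[cH:5]1)=O)OC>>[Rh+:1]<-1<-2<-3<-45(<-[c]6(C)[c]1([c]2(C)[c]3(C)[c-]64C)C)([c:5]1c(/C=C/c2cc(ccc2)C(F)(F)F)onc1C([N:6]5OC)=O)<-[O:3]=C([OH:4])C`. The step is a carbon-hydrogen cleavage at rhodium in which a bound carboxylate takes the hydrogen. At the start Rh1 carries pentamethylcyclopentadienyl and acetate. Behind both energies and geometries stands OrbMol v2, which is a neural network potential. By the drawing, Rh1-C5 and H5-O4 form, and C5-H5 breaks. We place C5 on the isoxazole, a ring carbon between the carbon with the amide and the carbon with the alkene arm. At the start, O3 sits on Rh1 while O4 hangs free; at the end, O4 carries the former H5 and the acetic acid stays on the metal through O3. The whole is neutral, as the charges drawn on the metal and on its ring cancel.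

What the drawing leaves open we put as questions. Does C5 already feel the metal before the hydrogen moves? At the start C5 is within reach of Rh1, a contact that is not drawn. How far along is each bond as the hydrogen crosses? Rh1-C5 runs from 2.47 Å in the first minimum to 2.19 Å in the transition structure and to 2.04 Å in the second minimum. In the first minimum C5-H5 is 1.08 Å, at the transition state 1.34 Å. At the transition state H5-O4 is 1.28 Å, in the second minimum 0.99 Å. Does H5 travel in line from C5 to O4? The angle C5-H5-O4 is 173° in the transition state. The new five-membered ring holds Rh1, C5 and N6, and we ask what angle it keeps at the metal. The angle N6-Rh1-C5 is 76° at the saddle and 77° in the second minimum. Where does the oxygen stand against the incoming carbon? The angle O3-Rh1-C5 is 98° in the transition structure. What do the two remaining contacts on the metal do? Rh1-O3 is 2.09 Å in the first minimum, 2.12 Å in the transition state and 2.20 Å in the second minimum. Rh1-N6 passes from 2.06 Å through 2.04 Å at the saddle to 2.05 Å.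

Now for the climb. OrbMol v2 was fitted to ωB97M-V/def2-TZVPD; a small network taught at this level on similar steps corrected the electronic energies. Zero-point energy is missing from the electronic energies, and a hydrogen moves in this step. The scale is gas-phase electronic energy, from the first minimum. We read off a 13.5 kcal/mol barrier. A single initial conformer stands behind the barrier. The barrier starts from the form with one free carboxylate arm, not from the chelate. The end lies 4.0 kcal/mol above the start. The remaining steps of the cycle were not computed.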